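In `O(CC)C(N1c2c(cccc2)N(C1C/[C:2]([O:7][CH2:5][CH:4]=[CH2:8])=[CH:1]/c1ccccc1)C(OCC)=O)=O>>O=C(OCC)N1c2c(cccc2)N(C1C[C:2]([C@H:1](c1ccccc1)[CH2:8][CH:4]=[CH2:5])=[O:7])C(=O)OCC`, C8-C1 has to form and C5-O7 has to break. As drawn, the step is a Claisen shift of an allyl enol ether. The drawn structures also show that C2-C1 becomes single, O7-C2 turns into a double bond, C4-C5 becomes double and C8-C4 becomes single.

What sits on these atoms? C1 carries a phenyl ring and a hydrogen. C8 is a terminal methylene, C5 is a methylene bound to O7 in the reactant, and C4 lies between them. C2 carries a methylene group that ties it to the remaining part of the molecule. That part is a five-membered ring with two nitrogens, fused to a benzene ring, and each nitrogen bears an ethoxycarbonyl group.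

The drawing gives neither a length nor an energy, so what has to be known? How long are the two bonds at the transition state, the one that forms and the one that breaks? Distances need a reference, and the calculation places a C5-O7 distance of 1.43 Å at the start of the path and a C8-C1 distance of 1.55 Å at the product end of the path. The saddle point shows a C8-C1 separation of 2.28 Å and C5-O7 at 1.91 Å in the transition structure.

Lengths alone leave the bonding open. For that question, Wiberg bond orders were taken from GFN2-xTB. What does each of the two bonds carry? The computed structure has a bond order of 0.29 for C8-C1 in the transition state and a bond order of 0.43 for C5-O7. And the bonds drawn double on one side and single on the other? Around C2 the saddle point has a bond order of 1.41 for C2-C1 and a bond order of 1.38 for O7-C2. Among C8, C4 and C5 it has a bond order of 1.38 for C4-C5 and a bond order of 1.56 for C8-C4.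

How high is the step, and where does it finish? A neural network potential named OrbMol v2 provided both energies and geometries. Now for the energy: the scale is gas-phase electronic energy, from the minimum at the start of the path, unless said otherwise. The computation finds a barrier that comes to 27.6 kcal/mol. The balance of the step is a reaction energy of -18.5 kcal/mol from start to end of the path. A single initial conformer stands behind the barrier. The potential imitates ωB97M-V/def2-TZVPD. A fit to DFT on similar steps lowered the energy of the saddle point by three tenths of a kcal/mol.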